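`CO[c:3]1[cH:8][cH:6]o[cH:7]1.c1cc(C[CH:4]=[O:1])co1`

We have two bonds to make, C6-C4 and C7-O1, and here is the step on the board: `CO[c:3]1[cH:8][cH:6]o[cH:7]1.c1cc(C[CH:4]=[O:1])co1>>CO[C:3]1=[CH:8][C@H:6]2O[C@@H:7]1[O:1][C@@H:4]2Cc1ccoc1`. The remaining changes we can read off the drawing are changes of bond order. C4-O1 drops to a single bond. In the furan ring of `CO[c:3]1[cH:8][cH:6]o[cH:7]1`, C6-C8 and C3-C7 each drop to a single bond, and C8-C3 rises to a double bond, which we find in `CO[C:3]1=[CH:8][C@H:6]2O[C@@H:7]1[O:1][C@@H:4]2Cc1ccoc1` with the methoxy group still on C3. C6 and C7 are the two ring carbons joined to the furan oxygen, and the aldehyde of `O=CCc1ccoc1` bridges them.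

As drawn, from left to right, this step is a hetero-Diels-Alder reaction of a diene with a heterodienophile.

We take the saddle point and the minima on both sides as optimised at B3LYP-D3(BJ)/def2-SVP, and every other level here is a single point on those geometries. In the calculation, the reacting atoms C6, C8, C3, C7, O1 and C4 form a ring of six atoms at the saddle point, and its shape is exo. So what do we ask? How high is this barrier at the geometry's own level, and what number does each other level give for the same saddle point?

Unless something else is named, an energy here is an electronic energy at B3LYP-D3(BJ)/def2-SVP in the gas phase and a barrier is counted from the separated molecules. Our starting value is a 21.8 kcal/mol barrier above the separated molecules, in electronic energy at B3LYP-D3(BJ)/def2-SVP in the gas phase. Keeping the basis set and changing the treatment, we write down a 28.9 kcal/mol barrier above the separated molecules, in electronic energy at B3LYP/def2-SVP//B3LYP-D3(BJ)/def2-SVP in the gas phase. A change of basis set brings us to a 25.3 kcal/mol barrier above the separated molecules, in electronic energy at B3LYP-D3(BJ)/def2-TZVP//B3LYP-D3(BJ)/def2-SVP in the gas phase. With that basis set kept and another functional in place, the calculation arrives at a 23.9 kcal/mol barrier above the separated molecules, in electronic energy at ωB97M-V/def2-TZVP//B3LYP-D3(BJ)/def2-SVP in the gas phase.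

What about the balance between the two sides of the step? We begin again at the geometry's own level, with a reaction energy that comes to -1.1 kcal/mol between the separate, relaxed molecules of the two sides, in electronic energy at B3LYP-D3(BJ)/def2-SVP in the gas phase. Next on the board is a reaction energy that comes to 5.4 kcal/mol between the separate, relaxed molecules of the two sides, in electronic energy at B3LYP/def2-SVP//B3LYP-D3(BJ)/def2-SVP in the gas phase. Beside it we put a reaction energy that comes to 3.3 kcal/mol between the separate, relaxed molecules of the two sides, in electronic energy at B3LYP-D3(BJ)/def2-TZVP//B3LYP-D3(BJ)/def2-SVP in the gas phase. The last entry in this column is a reaction energy that comes to -5.4 kcal/mol between the separate, relaxed molecules of the two sides, in electronic energy at ωB97M-V/def2-TZVP//B3LYP-D3(BJ)/def2-SVP in the gas phase.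

Now we set each barrier against the geometry's own level, taking the levels in the same order. From B3LYP-D3(BJ)/def2-SVP to B3LYP/def2-SVP//B3LYP-D3(BJ)/def2-SVP the barrier, counted from the separated molecules, rises by 7.1 kcal/mol; both barriers are in electronic energy in the gas phase. Next, from B3LYP-D3(BJ)/def2-SVP to B3LYP-D3(BJ)/def2-TZVP//B3LYP-D3(BJ)/def2-SVP the barrier, counted from the separated molecules, rises by 3.5 kcal/mol; both barriers are in electronic energy in the gas phase. Finally, from B3LYP-D3(BJ)/def2-SVP to ωB97M-V/def2-TZVP//B3LYP-D3(BJ)/def2-SVP the barrier, counted from the separated molecules, rises by 2.1 kcal/mol; both barriers are in electronic energy in the gas phase.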